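Student: When `C=NC=O` meets `C=NO` and the two swap partners to give `O=CO` and `C=NN=C`, what does the saddle point of such a four-atom exchange look like?

Tutor: Which of the four changing bonds carries the change at the saddle point, and what does the exchange cost? Let us read the labelled reaction, `C=[N:3][CH:7]=O.C=[N:2][OH:4]>>O=[CH:7][OH:4].C=[N:2][N:3]=C`, and build up to that.

In the reactant `C=[N:3][CH:7]=O`, N3 is doubly bonded to a methylene carbon and singly bonded to C7, the carbon of a formyl group. In `C=[N:2][OH:4]`, N2 is likewise doubly bonded to a methylene carbon, and it bears the hydroxyl oxygen O4. In the products, O4 sits on C7, which gives an acid group, and the two nitrogens are joined, each keeping its methylene double bond. Four bonds change. N3-N2 forms and C7-O4 forms. C7-N3 breaks and O4-N2 breaks. The four reacting atoms, N3, N2, O4 and C7, close a ring of four at the saddle point. The hydrogen on O4 stays on O4, and the hydrogen on C7 stays on C7.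

How do the four edges of that ring compare in length? The calculation gives N3-N2 at 1.83 Å and C7-O4 at 2.25 Å and C7-N3 at 1.46 Å and O4-N2 at 1.93 Å at the transition state.

Next to the lengths stand the bond orders, with a word on what they are: bond orders are Wiberg bond orders in the IAO basis and charges are IAO charges, at B3LYP-D3(BJ)/def2-SVP on the data set's geometries. How do the two new bonds compare? Here the bond order of N3-N2 at the transition state, 0.53, is larger than that of C7-O4, 0.17. And the two bonds that break? Here the bond order of O4-N2 at the transition state, 0.50, is smaller than that of C7-N3, 0.91.

How far has each bond come, as a share of its own change between reactant and product? For the two bonds at N2, N3-N2 stands at 41% of its change in bond order at the transition state, and O4-N2 stands at 52% of its change in bond order. For the two bonds at C7, C7-O4 stands at 15% of its change in bond order, and C7-N3 stands at 17% of its change in bond order. On the breaking pair, O4-N2 is further along than C7-N3 at the transition state. On the pair at C7, C7-N3 and C7-O4 are about equally far along at the transition state. How even is the exchange as a whole? The calculation gives a synchronicity of 0.67 at the transition state, and on average the four forming and breaking bonds stand at 31% of their change in bond order at the transition state. On its position, the transition state is early.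

What does O4 carry while it sits between N2 and C7? The calculation puts -0.63 e on O4 at the transition state and 0.34 e on C7.

Now the energies, and a word on conventions: the level is B3LYP-D3/TZVP in the gas phase and the energies are given in electronic energy, unless something else is named; a barrier is counted from the separate reactants, each as the data set optimised it on its own. Bond orders and charges are ours, at B3LYP-D3(BJ)/def2-SVP on the geometries of the RGD1 data set; the energies are that set's own, at B3LYP-D3/TZVP; the set assigned the saddle point to this reaction with a trained classifier, and it reports no path followed from it at a DFT level. How high is the climb? The calculation gives a barrier of 65.0 kcal/mol in electronic energy at B3LYP-D3/TZVP in the gas phase (above the separate reactants, each as the data set optimised it on its own). How do the two sides compare? The calculation gives a reaction energy in electronic energy at B3LYP-D3/TZVP in the gas phase (between the molecules of the two sides, each as the data set optimised it on its own) that comes to -20.7 kcal/mol. And the way back? For the back reaction the calculation gives a reverse barrier of 85.6 kcal/mol in electronic energy at B3LYP-D3/TZVP in the gas phase (above the separate products, each as the data set optimised it on its own).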